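Let us put the step on the board: `N#Cc1cccc([C:1]#[N+:8][O-:6])c1.[CH:5]#[CH:4]>>N#Cc1cccc(-[c:1]2[n:8][o:6][cH:4][cH:5]2)c1`.

At first sight the forecaster reasoned that two pi bonds would be traded for two sigma bonds, and it expected a strongly downhill step. As drawn, from left to right, this step is a 1,3-dipolar cycloaddition of a nitrile oxide to an alkyne. Partner A is `N#Cc1cccc([C:1]#[N+:8][O-:6])c1`, which bears C1, O6 and N8, and partner B is `[CH:5]#[CH:4]`, which bears C4 and C5.

Let us read the drawing slowly. C1 carries the benzene ring, and a cyano group stands meta to that attachment. C1 is triple-bonded to N8, N8 bears the formal plus charge, and O6 bears the formal minus charge. Two bonds form, C1-C5 and O6-C4, and the new ring runs through C1, N8, O6, C4 and C5.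

From a step that downhill the forecaster expected an early transition state, with both forming bonds still long. Acetylene was thought to be neither a particularly good partner nor a bad one. The forecaster judged that the aryl group on C1 should raise the barrier a little. It reasoned that the cyano group should help slightly, since a meta group would be only weakly conjugated with C1. The forecaster concluded that these effects should net out to a single estimate of the barrier.

For the two forming bonds, the forecaster reasoned that the carbon terminus should carry the larger coefficient in the frontier orbital that mattered. It expected C1-C5 to be noticeably shorter than O6-C4. The forecaster reasoned that any difference should come from the nitrile oxide, since the two ends of the acetylene would be alike.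

Now we turn to the calculation, and we start at the saddle point. The optimised structure there has a single imaginary frequency of 432i cm-1, and along the path the bonds change in one stage.

We begin with the carbon-carbon contact, where the geometry shows a C1-C5 distance of 2.23 Å at the transition state. The forecast of 2.18 Å for C1-C5 turned out 0.05 Å too short, which counts as a hit.

The carbon-oxygen contact comes next, at an O6-C4 distance of 2.35 Å. The forecast of 2.32 Å for O6-C4 turned out 0.03 Å too short, which counts as a hit.

Once the ring has closed, the path ends with a C1-C5 distance of 1.43 Å at the product end of the path and an O6-C4 distance of 1.34 Å.

Next come the bond orders, and by bond order is meant the Wiberg bond order in the IAO basis, by charge the IAO charge, at B3LYP-D3(BJ)/def2-SVP. The saddle point has a C1-C5 bond order of 0.27 at the transition state and an O6-C4 bond order of 0.20. Along the rest of the ring, the same structure has an N8-O6 bond order of 1.44, a C1-N8 bond order of 2.07 and a C5-C4 bond order of 2.69.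

Let us write the progress of the two new bonds beside these numbers. C1-C5 stands at 22% of its change in bond order, and O6-C4 stands at 16% of its change in bond order. The two forming bonds have made 19% of their change in bond order on average, and the calculation assigns a synchronicity of 0.86 at the transition state. The blind forecast that the transition state would be early holds: this is an early transition state.

That leaves the energies, and we settle the convention on the board: the level is ωB97M-V/def2-TZVP//B3LYP-D3(BJ)/def2-SVP in the gas phase, the energies are given in electronic energy with zero-point energy and a barrier is counted from the separated molecules, unless something else is named.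

Looking across the two partners at their frontier orbitals, the gap from the HOMO of partner B to the LUMO of partner A at B3LYP-D3(BJ)/def2-SVP, 5.7 eV, is smaller than the gap from the HOMO of partner A to the LUMO of partner B at B3LYP-D3(BJ)/def2-SVP, 8.0 eV.

Over the whole step the calculation arrives at a reaction energy that comes to -81.4 kcal/mol in electronic energy with zero-point energy between the separate, relaxed molecules of the two sides at ωB97M-V/def2-TZVP//B3LYP-D3(BJ)/def2-SVP in the gas phase.

Last comes the climb to the saddle point. The barrier in electronic energy with zero-point energy above the separated molecules in the gas phase, always with the saddle point and the minima on both sides as optimised at B3LYP-D3(BJ)/def2-SVP, comes to 10.7 kcal/mol at B3LYP-D3(BJ)/def2-SVP, 13.3 kcal/mol at B3LYP/6-31G(d), 12.7 kcal/mol at B3LYP-D3(BJ)/def2-TZVP, 16.5 kcal/mol at ωB97X-D/def2-TZVP and 14.8 kcal/mol at ωB97M-V/def2-TZVP. The blind forecast of 12.5 kcal/mol for the barrier in electronic energy with zero-point energy above the separated molecules at ωB97M-V/def2-TZVP//B3LYP-D3(BJ)/def2-SVP in the gas phase turned out 2.3 kcal/mol too low.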